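`C[C:2]#[N+:6][O-:8].CC(=O)[C:3]#[CH:1]`

The ring to watch has five atoms, C2, N6 and O8 from one molecule and C1 and C3 from the other, and the reaction as drawn is `C[C:2]#[N+:6][O-:8].CC(=O)[C:3]#[CH:1]>>CC(=O)[c:3]1[o:8][n:6][c:2](C)[cH:1]1`. As drawn, from left to right, this step is a 1,3-dipolar cycloaddition of a nitrile oxide to an alkyne.

Reading the structures, the nitrile oxide `C[C:2]#[N+:6][O-:8]` carries a methyl group on C2 and has its oxygen, O8, at the far end. The alkyne `CC(=O)[C:3]#[CH:1]` carries an acetyl group on C3 and a hydrogen on C1. Two bonds form: C2-C1 and O8-C3. In the product `CC(=O)[c:3]1[o:8][n:6][c:2](C)[cH:1]1`, the triple bonds C2-N6 and C1-C3 of the reactants have become bonds of the new ring, with the methyl and acetyl groups still on their carbons.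

How high is the barrier of this step? And when a chemist quotes that height, which number is meant, given that one saddle point can be counted in several kinds of energy, at several levels and in several media?

For a starting point, unless the sentence names something else, read every energy as electronic energy at ωB97M-V/def2-TZVP on geometries from B3LYP-D3(BJ)/def2-SVP in the gas phase and every barrier as measured from the separated molecules. On that footing this step has a barrier that comes to 12.0 kcal/mol above the separated molecules, in electronic energy at ωB97M-V/def2-TZVP//B3LYP-D3(BJ)/def2-SVP in the gas phase.

Now the kinds of energy, one at a time. Zero-point energy is the energy of vibration that a molecule keeps even in its lowest state. With that term included, the step has a barrier that comes to 12.7 kcal/mol above the separated molecules, in electronic energy with zero-point energy at ωB97M-V/def2-TZVP//B3LYP-D3(BJ)/def2-SVP in the gas phase. Enthalpy comes next, with a barrier that comes to 12.3 kcal/mol above the separated molecules, in enthalpy at ωB97M-V/def2-TZVP//B3LYP-D3(BJ)/def2-SVP in the gas phase. The free energy brings a barrier that comes to 23.6 kcal/mol above the separated molecules, in free energy (harmonic, 1 atm) at ωB97M-V/def2-TZVP//B3LYP-D3(BJ)/def2-SVP in the gas phase. Put as a shift, the barrier, counted from the separated molecules, rises by 11.6 kcal/mol when free energy (harmonic, 1 atm) takes the place of electronic energy at B3LYP-D3(BJ)/def2-SVP in the gas phase. With the low modes treated separately, the step shows a barrier that comes to 24.3 kcal/mol above the separated molecules, in free energy (low modes after Grimme, 1 atm) at ωB97M-V/def2-TZVP//B3LYP-D3(BJ)/def2-SVP in the gas phase. The change of standard state brings a barrier that comes to 21.7 kcal/mol above the separated molecules, in free energy (harmonic, 1 M) at ωB97M-V/def2-TZVP//B3LYP-D3(BJ)/def2-SVP in the gas phase. With both treatments in place, the step has a barrier that comes to 22.4 kcal/mol above the separated molecules, in free energy (low modes after Grimme, 1 M) at ωB97M-V/def2-TZVP//B3LYP-D3(BJ)/def2-SVP in the gas phase.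

What about the level of theory, with the geometries left alone? In the calculation, one set of structures, the saddle point and the minima on both sides as optimised at B3LYP-D3(BJ)/def2-SVP, gives a barrier in electronic energy above the separated molecules in the gas phase of 7.2 kcal/mol at B3LYP-D3(BJ)/def2-SVP, 5.7 kcal/mol at B3LYP-D3(BJ)/6-31G(d), 9.5 kcal/mol at B3LYP-D3(BJ)/def2-TZVP, 7.2 kcal/mol at PBE0-D3(BJ)/def2-SVP and 12.0 kcal/mol at ωB97M-V/def2-TZVP. Each of these can be set against the level that made the geometries. With B3LYP-D3(BJ)/def2-SVP as the reference, B3LYP-D3(BJ)/6-31G(d)//B3LYP-D3(BJ)/def2-SVP gives a barrier, counted from the separated molecules, that is 1.5 kcal/mol lower, in electronic energy in the gas phase. For the bigger basis set, with B3LYP-D3(BJ)/def2-SVP as the reference, B3LYP-D3(BJ)/def2-TZVP//B3LYP-D3(BJ)/def2-SVP gives a barrier, counted from the separated molecules, that is 2.3 kcal/mol higher, in electronic energy in the gas phase. On the change of functional, from B3LYP-D3(BJ)/def2-SVP to PBE0-D3(BJ)/def2-SVP//B3LYP-D3(BJ)/def2-SVP the barrier, counted from the separated molecules, moves by 0.0 kcal/mol: the two values count as about the same; both barriers are in electronic energy in the gas phase.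

The surrounding medium comes last, with two solvents and two models of each. At B3LYP-D3(BJ)/def2-SVP, in electronic energy, a conductor-like polarizable continuum model of acetonitrile in place of the gas phase raises the barrier, counted from the separated molecules, by 1.2 kcal/mol. Beside it, at B3LYP-D3(BJ)/def2-SVP, in electronic energy, the SMD (solvation model based on density) continuum model of acetonitrile in place of the gas phase moves the barrier, counted from the separated molecules, by 0.8 kcal/mol: the two values count as about the same. For the second solvent, at B3LYP-D3(BJ)/def2-SVP, in electronic energy, a conductor-like polarizable continuum model of toluene in place of the gas phase moves the barrier, counted from the separated molecules, by 0.7 kcal/mol: the two values count as about the same. Beside that, at B3LYP-D3(BJ)/def2-SVP, in electronic energy, the SMD (solvation model based on density) continuum model of toluene in place of the gas phase raises the barrier, counted from the separated molecules, by 1.1 kcal/mol.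

Past the saddle point the path reaches the closed ring. The step has a reaction energy of -76.6 kcal/mol between the minima at the two ends of the path, in electronic energy at B3LYP-D3(BJ)/def2-SVP in the gas phase. It also has a reaction energy of -81.1 kcal/mol between the minima at the two ends of the path, in electronic energy at ωB97M-V/def2-TZVP//B3LYP-D3(BJ)/def2-SVP in the gas phase.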